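`[CH2:1]1COc2nc([cH:4][c:9](-[c:6]3[c:2]([O:3]C)cc(c[cH:7]3)OC)[n:8]21)=O`

The part that moves is the single bond C9-C6, which ties two ring systems together in `[CH2:1]1COc2nc([cH:4][c:9](-[c:6]3[c:2]([O:3]C)cc(c[cH:7]3)OC)[n:8]21)=O`. No bond forms or breaks: this is a biaryl-type turn through the plane. On one side of that bond lies a benzene ring that holds C6, and a methoxy group sits on the ring carbon opposite C6. On the other side, C9 belongs to a six-membered ring that also holds N8, C4, a ring carbonyl bonded to C4 and a further ring nitrogen. That ring shares an edge with a five-membered ring, in which N8 is bonded to the carbon carrying H1 and a ring oxygen completes the circuit. The neural network potential OrbMol v2 yielded both energies and geometries. The same bonds stand in the start and in the end, and the drawing serves for both.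

Next to the axis, C2 bears a methoxy group, C7 bears a hydrogen, N8 belongs to a fused ring and C4 bears a hydrogen. Going through the plane brings N8 past C7 and C4 past C2. Only this passage was computed, not the one that brings N8 past C2.

The drawing gives the connections and leaves the motion open. How far does the twist travel between the two minima? Does the bond C9-C6 stretch on the way through, and does the angle at C9 give way? Which of the two meetings brings its atoms nearer together? What does the passage cost, and do the two ends lie level?

The shape comes first. The twist about C9-C6 runs from about 60° through 3° at the saddle to about 65°. At the transition state the torsion N8-C9-C6-C2 comes to 177°. C9-C6 passes from 1.48 Å at the start to 1.50 Å in the transition state and to 1.48 Å at the end. The angle C4-C9-C6 stays at 124° throughout.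

The contacts involve atoms carried at the flanking positions: H1 sits on the carbon bonded to N8, H7 on C7, H4 on C4, and O3 is the methoxy oxygen on C2. At the transition state, where N8 meets C7, H1···H7 is down to 1.82 Å. Where C4 passes C2, H4···O3 closes to 1.97 Å in the transition structure. The potential aims to copy ωB97M-V/def2-TZVPD. The energies belong to these same structures.

The zero is the starting minimum, in gas-phase electronic energy. The passage costs a 13.7 kcal/mol barrier. A single initial conformer stands behind the barrier. Across the whole turn, end minus start comes to 0.4 kcal/mol, and the two count as level.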